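The first reaction is drawn as `[CH2:3]=[CH2:11].[H]/N=C/[C:6](=O)[CH2:14]C>>[H]/N=C/[C:6](=O)[CH2:11][CH2:3][CH2:14]C`. The second reaction is drawn as `[H]/[N:7]=[CH:8]/[CH2:9]C.O=[CH2:5]>>C[CH2:9][CH2:8][NH:7][CH:5]=O`. Of the insertion of ethene into a carbon-carbon bond of an imino ketone and the union of an imine with formaldehyde to an amide, which has the higher barrier, and does the gap between them keep its width from electronic energy to free energy?

Take the ethene and the imino ketone in turn. Ethene is a bare carbon-carbon double bond between C3 and C11, and each of these carbons carries hydrogen and nothing else. The imino ketone reads, from left to right, as an imine whose nitrogen bears a hydrogen, then the carbonyl carbon C6 with its oxygen, then the methylene carbon C14, which carries a methyl group. The imine carbon is bonded directly to C6, so the carbon-nitrogen double bond and the carbon-oxygen double bond stand next to each other in the chain. The bond between the carbonyl carbon and the methylene carbon is the one that is lost: C14-C6 breaks. Two new bonds appear in its place. C11-C6 forms at the carbonyl carbon, and C3-C14 forms at the methylene carbon, while C11-C3 drops to a single bond. The reacting atoms C3, C11, C6 and C14 form a ring of four atoms at the transition state. In the product, the two carbons of ethene stand in the chain between C6 and C14. The chain on the carbonyl carbon now counts four carbons where the reactant had two, and the carbon-carbon double bond is gone. The imine end and the carbonyl oxygen appear in the product as they were drawn at the start, and every hydrogen stays on the atom that bore it.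

The imine of the second reaction is a plain one. Its nitrogen N7 bears a hydrogen and is double-bonded to C8, which carries one hydrogen and the methylene carbon C9. C9 in turn bears a methyl group and, among its hydrogens, the named H9. Formaldehyde supplies the carbonyl carbon C5 with its oxygen and its hydrogens, one of them the named H5. Three bonds form here: N7-C5 joins the nitrogen to the carbonyl carbon, C9-H5 puts a hydrogen of formaldehyde on the methylene carbon, and C8-H9 puts the named hydrogen of the methylene carbon on the imine carbon. Two bonds break, C5-H5 and C9-H9, and C8-N7 drops to a single bond. H5 thus passes from C5 to C9, and H9 passes from C9 to C8. The reacting atoms N7, C5, H5, C9, H9 and C8 form a ring of six atoms at the transition state. The product is an amide: N7 keeps its hydrogen and now carries the formyl group built on C5, along with a saturated chain of three carbons running through C8 and C9.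

The two drawings share some features. Each holds an imine with a hydrogen on nitrogen, and each holds a carbonyl group on both sides of the arrow. In the first reaction the imine stands apart from the changing bonds, whereas in the second reaction the imine is where they meet. The first reaction cuts a carbon-carbon bond and sets two new carbon-carbon bonds in its place. The second reaction cuts no bond between heavy atoms, and its methyl group and its oxygen stay out of the changes. Side by side, one or more of the bonds that form or break in the second reaction end at a hydrogen atom, in the first reaction none does; both start from two molecules and end as one; the two are paired because their electronic barriers lie within 5.0 kcal/mol, their heavy atoms within three, they share no molecule and are not of one class. Each barrier is counted from the separated molecules; all stand at ωB97M-V/def2-TZVP on geometries from B3LYP-D3(BJ)/def2-SVP in the gas phase. Zero-point and thermal terms come from a frequency calculation at B3LYP-D3(BJ)/def2-SVP, at 298.15 K. From electronic energy to free energy, the first reaction's barrier in kcal/mol reads 70.5 (electronic energy), 71.3 (zero-point energy added), 70.2 (enthalpy), 83.0 (free energy, harmonic, 1 atm), 80.9 (free energy, low modes after Grimme, 1 M). From electronic energy to free energy, the second reaction's barrier in kcal/mol reads 74.0 (electronic energy), 73.2 (zero-point energy added), 72.0 (enthalpy), 84.1 (free energy, harmonic, 1 atm), 82.3 (free energy, low modes after Grimme, 1 M). At 298.15 K a move of the standard state from 1 atm to 1 M takes 1.9 kcal/mol (RT ln 24.46) off both free-energy barriers: two molecules become one saddle point in each reaction. The low modes' treatment after Grimme moves the first reaction's barrier by -0.2 and the second's by +0.1 kcal/mol in the last step, apart from the standard state.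

The second reaction's barrier is the higher in both: by 3.5 kcal/mol in electronic energy and by 1.4 kcal/mol in free energy (low modes after Grimme, 1 M), a gap narrower by 2.1 kcal/mol. Zero-point energy changes the first reaction's barrier less the second's by +1.6, the step to enthalpy by +0.1, the step to free energy by +0.7 and the last step by -0.3 kcal/mol; a plus raises the first reaction's barrier against the second's. No other step moves the gap as far as zero-point energy does; among pairs of this kind (a hydrogen at the changing bonds in one reaction alone; both from two molecules to one) chosen as this one is, computed alike, in which one step leads at all, it is that step in 57 of every 100. Zero-point energy shifts the second reaction's barrier by -0.8 and the first reaction's by +0.8 kcal/mol; the lower of the two steps is the second reaction's.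

The bond C9-H9 breaks in the second reaction and sits on the methylene carbon C9, which is bonded to the imine carbon C8 and to the methyl group. Before anything changes the first reaction has eleven bonds to hydrogen as drawn, the second nine. Above 2,500 cm-1 the first reaction has eleven modes in the two separate molecules and eleven at the saddle point, the second nine and seven; in both the first count equals the number of bonds to hydrogen atoms; C5-H5 and C9-H9, the two bonds to hydrogen that break in the second reaction, stand beside two such modes that are missing at its saddle point; the first reaction has no bond to hydrogen that breaks and keeps every such mode. The modes above 2,500 cm-1 move the first reaction's barrier by +0.1 and the second's by -8.2 kcal/mol: the second reaction's part is the lower; all other modes together move the first's by +0.7 and the second's by +7.4 kcal/mol. The zero-point step is the lower where a hydrogen is among the atoms whose bonds form or break, as in 67 of 100 pairs of this kind; here every pair of the kind is counted, whichever step leads, and only the two zero-point steps are compared. The modes above 2,500 cm-1 are the stretches of the bonds to hydrogen; in the second reaction the two bonds to hydrogen that break have no such stretch at the saddle point, and these stretches' zero-point energy comes off the barrier; of the gap of 8.3 kcal/mol that the modes above 2,500 cm-1 put between the two zero-point steps, all other modes together close 6.7 kcal/mol again.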